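`CC[C:3](=[O:5])/[CH:4]=[C:2](/C)[O:7][C:6](=O)c1ccc(Cl)cc1>>CC/[C:3]([O:5][C:6](=O)c1ccc(Cl)cc1)=[CH:4]/[C:2](C)=[O:7]`

`CC[C:3](=[O:5])/[CH:4]=[C:2](/C)[O:7][C:6](=O)c1ccccn1>>CC/[C:3]([O:5][C:6](=O)c1ccccn1)=[CH:4]/[C:2](C)=[O:7]`

The two reactions drawn here belong to one class: read from left to right, each is a 1,5-shift of an acyl group between the two oxygens of an enol ester of a 1,3-dicarbonyl compound.

The two structures differ in one group, the ring on C6: a 4-chlorophenyl ring in the 4-chlorophenyl member, a 2-pyridyl ring in the 2-pyridyl member. In the 4-chlorophenyl member the chlorine stands on the ring carbon opposite the one bonded to C6; in the 2-pyridyl member the ring nitrogen stands next to the carbon bonded to C6. Everything else in the two reactants is identical. Each reactant has a ketone carbonyl carbon, C3, with its oxygen O5. C3 carries an ethyl group and is joined to the vinylic carbon C4, which is double-bonded to C2. C2 carries a methyl group and the enol oxygen O7, and O7 is bonded to C6, which also bears a carbonyl oxygen and the ring.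

In both reactions O5-C6 forms and O7-C6 breaks. In the same step C3-C4 rises to a double bond and C2-O7 rises to a double bond; O5-C3 drops to a single bond and C4-C2 drops to a single bond. The changed group sits directly on C6, the atom at which the forming bond and the breaking bond both end. Each product is an enol ester isomeric with its reactant: O5 carries the acyl group on the ethyl-bearing carbon C3, and C2, with its methyl group, is a ketone carbonyl carbon with O7 as its oxygen.

Each structure is the one optimised at B3LYP-D3(BJ)/def2-SVP, whatever the level of its energy; at 1.0 kcal/mol or less a gap counts as too close to call; for either member a barrier is the height above the reactant at its lowest located minimum; the numbers compared are electronic energies in the gas phase.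

For the 4-chlorophenyl member the barrier at M06-2X/def2-TZVP is 18.7 kcal/mol, for the 2-pyridyl member it is 16.8 kcal/mol; between the two lies a gap of 1.9 kcal/mol, the 2-pyridyl member being the lower.

The barriers at ωB97M-V/def2-TZVP are 16.2 kcal/mol for the 4-chlorophenyl member and 14.0 kcal/mol for the 2-pyridyl member; the gap is 2.2 kcal/mol, and the lower barrier is the 2-pyridyl member's.

Set against M06-2X/def2-TZVP, ωB97M-V/def2-TZVP moves the 4-chlorophenyl member's barrier by -2.5 kcal/mol and the 2-pyridyl member's by -2.8 kcal/mol; taken as the 2-pyridyl member's barrier less the 4-chlorophenyl member's, the gap is -1.9 kcal/mol at M06-2X/def2-TZVP and -2.2 kcal/mol at ωB97M-V/def2-TZVP, a move of 0.3 kcal/mol.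

For the 311 pairs counted in this class, which 235 reactions make up, the median size of a barrier's move is 2.3 kcal/mol, that of a gap's move 0.2 kcal/mol; 0.4 kcal/mol or less holds for eight of ten gaps; among the 170 pairs with a called gap at M06-2X/def2-TZVP the order is the same at ωB97M-V/def2-TZVP for 158, the other way round for none and too close to call for 12; this pair is among those counted.

Should a further pair of this class come up, the gap at ωB97M-V/def2-TZVP is estimated as the gap at M06-2X/def2-TZVP, plus or minus 0.4 kcal/mol in eight cases of ten; a single barrier is another matter: its median move, 2.3 kcal/mol, is at least twice the gap's, 0.2 kcal/mol; none of these numbers says how accurate either level is.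

Worked on this pair: a move of 0.3 kcal/mol, within the 0.4 kcal/mol that eight of ten keep; the 2-pyridyl member has the lower barrier at M06-2X/def2-TZVP and at ωB97M-V/def2-TZVP alike: the order holds.

How often such an estimate holds was counted on some computed cases of the class; for further cases it may hold less often.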